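`[Pd+:2](<-[P:6](C(C)C)(C(C)C)C(C)C)([c:5]1c(cccn1)C(=O)Nc1ccc(-n2c(cc(n2)C(F)(F)F)C(F)(F)F)cc1)<-[OH:4][B-:3](O)([c:1]1sccc1)O`

Next to the metal sit a phosphorus donor at P6, a pyridine ring attached through its carbon C5, and a boronate oxygen O4 that gives both of its electrons to palladium Pd2: `[Pd+:2](<-[P:6](C(C)C)(C(C)C)C(C)C)([c:5]1c(cccn1)C(=O)Nc1ccc(-n2c(cc(n2)C(F)(F)F)C(F)(F)F)cc1)<-[OH:4][B-:3](O)([c:1]1sccc1)O>>[Pd:2](<-[OH:4][B:3](O)O)([c:1]1cccs1)([c:5]1c(C(=O)Nc2ccc(-n3nc(cc3C(F)(F)F)C(F)(F)F)cc2)cccn1)<-[P:6](C(C)C)(C(C)C)C(C)C`. Both geometries and energies rest on OrbMol v2 (a neural network potential). P6 belongs to triisopropylphosphine. The pyridine ring reaches Pd2 through C5, the carbon beside the ring nitrogen, and the neighbouring ring carbon bears an amide whose nitrogen leads to a benzene ring and on to a pyrazole ring with trifluoromethyl groups. Boron B3 holds O4, further hydroxyl oxygens and a thiophene ring, attached through C1, the carbon beside the ring sulfur. In the starting drawing the metal carries a positive charge and B3 a negative charge, and in the end drawing both charges are gone. What happens here is a transmetalation from boron to palladium. The thiophene ring is the group that moves: C1 leaves B3 for Pd2. The amide arm, the phosphine and the pyridine ring stay attached throughout. Only this step of the coupling was computed, starting from the bound boronate. The drawing leaves several questions open. How far is C1 from the metal at the start, and how far along is the transfer at the transition state? What becomes of the boron centre as it loses its carbon? Does O4 keep its hold on the metal? Which groups face each other across the metal? What does the climb cost, and where does the step end? C1 already touches Pd2 at the start, though the drawing shows no bond between the two. At the transition state Pd2-C1 is 2.16 Å; it is 2.33 Å before the step and 2.06 Å after the step. Before the step C1-B3 is 1.66 Å, at the saddle point 2.03 Å. At the saddle point the sum of the three oxygen-boron-oxygen angles at B3 comes to 342°; it is 330° before the step and 360° after the step. B3-O4 is 1.53 Å before the step, 1.47 Å at the saddle and 1.40 Å after the step. Pd2-O4 is 2.14 Å before the step and 2.15 Å in the transition structure. Pd2-P6 moves from 2.28 Å before the step to 2.33 Å in the transition state and to 2.37 Å after the step. Before the step the angle C5-Pd2-C1 is 106°, at the transition state 92°, after the step 85°. The potential stands in for ωB97M-V in def2-TZVPD. At the transition state C1 stands opposite P6, and O4 opposite C5. Barriers count from the starting minimum, as gas-phase electronic energy. The transfer requires a climb of 8.1 kcal/mol to the saddle point. The barrier rests on a single initial conformer. The second minimum sits 3.8 kcal/mol below the first. The end point, with the thiophene ring on Pd2 and the boron group still held through O4, faces a return barrier of 11.9 kcal/mol.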